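In the step `C[Si](C)(C)[C:7]([CH2:8][C@@H:2](F)[CH:1]=[CH2:5])=[CH2:3]>>C[Si](C)(C)[C:7](=[CH2:8])[CH2:3][CH2:5]/[CH:1]=[CH:2]/F`, the bond C5-C3 has to be made and the bond C2-C8 has to be broken. C7 carries the trimethylsilyl group and C2 carries the fluorine. In the reactant, C1 is double-bonded to C5 and C7 is double-bonded to C3, while C8 links C7 to C2. In the drawn product, C5-C1 drops to a single bond and C7-C3 drops to a single bond, while C1-C2 rises to a double bond and C8-C7 rises to a double bond. The step drawn here, read from left to right, is a Cope rearrangement. The saddle point and the minima on both sides were optimised at B3LYP-D3(BJ)/def2-SVP in the gas phase. At this saddle point the reacting atoms form a ring of six atoms, lying roughly as in the boat form of cyclohexane. Every other level named below is a single point on those optimised structures. How high is the barrier at the level of the geometry itself, what is the reaction energy there, and how far do these numbers differ from level to level? The setting, unless another is named: electronic energy, B3LYP-D3(BJ)/def2-SVP, the gas phase, with a barrier measured from the reactant at its lowest located minimum. For this step the calculation gives a barrier of 41.8 kcal/mol in electronic energy above the reactant at its lowest located minimum at B3LYP-D3(BJ)/def2-SVP in the gas phase. Beside it stands a reaction energy of 2.6 kcal/mol in electronic energy between the reactant and the product, each at its lowest located minimum at B3LYP-D3(BJ)/def2-SVP in the gas phase.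

The series of single points opens with a barrier of 46.3 kcal/mol in electronic energy above the reactant at its lowest located minimum at B3LYP/6-31G(d)//B3LYP-D3(BJ)/def2-SVP in the gas phase. The step there carries a reaction energy of 3.7 kcal/mol in electronic energy between the reactant and the product, each at its lowest located minimum at B3LYP/6-31G(d)//B3LYP-D3(BJ)/def2-SVP in the gas phase. In electronic energy in the gas phase, the change from B3LYP-D3(BJ)/def2-SVP to B3LYP/6-31G(d)//B3LYP-D3(BJ)/def2-SVP raises the barrier, counted from the reactant at its lowest located minimum, by 4.5 kcal/mol. Another basis set comes next, with a barrier of 46.3 kcal/mol in electronic energy above the reactant at its lowest located minimum at B3LYP/def2-SVP//B3LYP-D3(BJ)/def2-SVP in the gas phase. For the two ends of the step, this level has a reaction energy of 3.5 kcal/mol in electronic energy between the reactant and the product, each at its lowest located minimum at B3LYP/def2-SVP//B3LYP-D3(BJ)/def2-SVP in the gas phase. In electronic energy in the gas phase, the change from B3LYP-D3(BJ)/def2-SVP to B3LYP/def2-SVP//B3LYP-D3(BJ)/def2-SVP raises the barrier, counted from the reactant at its lowest located minimum, by 4.5 kcal/mol. A third basis set brings a barrier of 40.3 kcal/mol in electronic energy above the reactant at its lowest located minimum at B3LYP-D3(BJ)/def2-TZVP//B3LYP-D3(BJ)/def2-SVP in the gas phase. The ends of the step are then separated by a reaction energy of 0.8 kcal/mol in electronic energy between the reactant and the product, each at its lowest located minimum at B3LYP-D3(BJ)/def2-TZVP//B3LYP-D3(BJ)/def2-SVP in the gas phase. In electronic energy in the gas phase, the change from B3LYP-D3(BJ)/def2-SVP to B3LYP-D3(BJ)/def2-TZVP//B3LYP-D3(BJ)/def2-SVP lowers the barrier, counted from the reactant at its lowest located minimum, by 1.5 kcal/mol. Turning to another functional, the series continues with a barrier of 42.4 kcal/mol in electronic energy above the reactant at its lowest located minimum at PBE0-D3(BJ)/def2-TZVP//B3LYP-D3(BJ)/def2-SVP in the gas phase. This level assigns the step a reaction energy of 0.1 kcal/mol in electronic energy between the reactant and the product, each at its lowest located minimum at PBE0-D3(BJ)/def2-TZVP//B3LYP-D3(BJ)/def2-SVP in the gas phase. In electronic energy in the gas phase, the change from B3LYP-D3(BJ)/def2-SVP to PBE0-D3(BJ)/def2-TZVP//B3LYP-D3(BJ)/def2-SVP moves the barrier, counted from the reactant at its lowest located minimum, by 0.6 kcal/mol: the two values count as about the same. The series closes with a barrier of 47.5 kcal/mol in electronic energy above the reactant at its lowest located minimum at ωB97X-D/def2-TZVP//B3LYP-D3(BJ)/def2-SVP in the gas phase. The step here has a reaction energy of -0.2 kcal/mol in electronic energy between the reactant and the product, each at its lowest located minimum at ωB97X-D/def2-TZVP//B3LYP-D3(BJ)/def2-SVP in the gas phase. In electronic energy in the gas phase, the change from B3LYP-D3(BJ)/def2-SVP to ωB97X-D/def2-TZVP//B3LYP-D3(BJ)/def2-SVP raises the barrier, counted from the reactant at its lowest located minimum, by 5.7 kcal/mol.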